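Drawn with its labels, the step is `Cc1ccc([N+:9]([BH3-:4])=[CH2:5])cc1>>Cc1ccc([N:9]([BH2:4])[CH3:5])cc1`. On the left, nitrogen N9 holds three neighbours: an aromatic ring with a methyl group para to N9, the boron B4, and the methylene end C5, which is joined to N9 by a double bond. B4 carries three hydrogens, and one of them is H4. As drawn, N9 has a formal positive charge and B4 a formal negative charge. As drawn, from left to right, this step is a hydride shift from boron to carbon in the Lewis adduct of a borane and an imine. The step starts from the Lewis adduct of the borane and the imine, and the B-N bond stays; the saddle point and the path are computed here for that adduct alone, in the gas phase.

On the right, N9 again holds three neighbours: the same ring, B4 with two hydrogens, and C5, now a second methyl group. Neither formal charge remains in the drawing. B4 has four neighbours on the left and three on the right, and for C5 the count runs from three to four. As drawn, H4-C5 forms, B4-H4 breaks, and C5-N9 drops to a single bond. B4 and C5 are both bonded to N9 and not to each other, so H4 travels between two neighbours of one nitrogen. The aromatic ring and its methyl group stand on neither list of changing bonds.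

The path can now be followed in numbers. For all that comes next, unless the sentence names something else, read every energy as electronic energy at B3LYP-D3(BJ)/def2-SVP in the gas phase and every barrier as measured from the minimum at the reactant end of the path. Throughout, the bond orders are of Wiberg's kind, in the IAO basis and the charges are IAO charges.

The atoms to look at along the path are H4, its old partner B4 and its new partner C5. The point at 1% of the stretch of the path in which the bonds change has an electronic energy at B3LYP-D3(BJ)/def2-SVP in the gas phase of 25.4 kcal/mol above the minimum at the reactant end of the path, with 2.18 Å for H4-C5 (bond order 0.03), 1.24 Å for B4-H4 (0.91).

Where does the transition state lie? The transition state is reached at 17% of the stretch of the path in which the bonds change. How high does it stand? The calculation gives a barrier of 27.2 kcal/mol above the minimum at the reactant end of the path, in electronic energy at B3LYP-D3(BJ)/def2-SVP in the gas phase. Beside that value stands a barrier of 27.1 kcal/mol above the minimum at the reactant end of the path, in electronic energy at ωB97M-V/def2-TZVP//B3LYP-D3(BJ)/def2-SVP in the gas phase. How does the transition state rank between the two ends, judged by the bonds to H4? At the transition state the two forming and breaking bonds stand, on average, at 14% of their change in bond order; under 40% counts as early and over 60% as late, so it is early; the per cent of the stretch measures something else, the place on the way. The path has a single stage.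

Then the bonds to read are H4-C5 and B4-H4 once again, with H4 now between B4 and C5 on the product side of the saddle point. The point at 76% of the stretch of the path in which the bonds change has an electronic energy at B3LYP-D3(BJ)/def2-SVP in the gas phase of 2.8 kcal/mol above the minimum at the reactant end of the path, with 1.14 Å for H4-C5 (bond order 0.79), 1.73 Å for B4-H4 (0.12). The path goes on beyond the point at 76% of that stretch: the energy there is still 34.1 kcal/mol above the minimum at the product end of the path. The step as a whole carries a -31.3 kcal/mol reaction energy between the minima at the two ends of the path, in electronic energy at B3LYP-D3(BJ)/def2-SVP in the gas phase.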